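I am looking at `C/[N:1]=[N+:2](\C)[N-:4]c1c(F)c(F)c(F)c(F)c1F.Br[C:6]#[CH:9]>>C[N:1]1[N:2](C)[N:4](c2c(F)c(F)c(F)c(F)c2F)[C:6](Br)=[CH:9]1`: which bonds change, and how high is the barrier from one setting to another?

Let us start with what has to be made and what has to give way. Two bonds form, N1-C9 and N4-C6, and as drawn none has to break. Two multiple bonds are reduced instead: N1-N2 drops to a single bond and C9-C6 drops to a double bond.

Now read each partner slowly. The left-hand partner is a chain of three nitrogens with N2 in the middle. N1 carries a methyl group and is joined to N2 by a double bond. N2 carries the second methyl group and the formal positive charge. N4 carries the formal negative charge and the pentafluorophenyl ring. The chain therefore has two ends, N1 and N4, and each of them has a new partner waiting.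

The other molecule is a terminal alkyne. C9 bears the hydrogen, C6 bears the bromine, and a triple bond joins them. Its two carbons are the two ends that meet the chain.

The pairing in the drawing is specific: N1 bonds to C9, the carbon with the hydrogen, and N4 bonds to C6, the carbon with the bromine. In the product the pentafluorophenyl ring and the bromine therefore stand on neighbouring ring atoms. The product ring as drawn has five members, N1, N2, N4, C6 and C9, and none of its atoms carries a formal charge. N2-N4 is a single line on both sides of the drawing, so the drawing alone shows no change there. The carbon-bromine bond and the fluorinated ring stand outside the bonds that change.

At the transition state the reacting atoms form a ring of five atoms. That saddle point is the structure to ask about next.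

No structure was relaxed in a solvent: each number there rests on single points at the gas-phase geometries and is set against the gas phase; energies are electronic, at B3LYP-D3(BJ)/def2-SVP, the barrier counted from the complex of the two partners; 0.5 kcal/mol or less counts as about the same. For this step the calculation finds a barrier of 18.7 kcal/mol in the gas phase. Acetonitrile raises the barrier by 1.2 kcal/mol in the conductor-like model and raises it by 0.6 kcal/mol in SMD. Toluene raises the barrier by 0.7 kcal/mol in the conductor-like model and leaves it unchanged to the tenth of a kcal/mol in SMD: the second counts as about the same as in the gas phase. Between the two solvents in the conductor-like model the barrier differs by 0.5 kcal/mol, which counts as about the same. By charge is meant the IAO charge. The labelled atoms are the chain nitrogens N1, N2 and N4 and the alkyne carbons C6 and C9, and at them N1-C9 and N4-C6 form, N1-N2 drops to a single bond and C9-C6 drops to a double bond. The labelled atoms bear 0.22 e less charge, whatever its sign, at the transition state than at the reactant end of the path. In every 100 steps computed alike whose labelled atoms bear over 0.10 e less charge, signs aside, at the transition state, acetonitrile in the conductor-like model lowers the barrier in 31, raises it in 34 and leaves it about the same in 35: this step belongs to the 34 with the higher barrier; in SMD acetonitrile raises this step's barrier.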